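Which alkene does this carbene make when a hydrogen walks one carbon over, the E-alkene or the Z-alkene? Start from the drawing: `Cl[C:7][CH2:5]c1ccoc1`. C7 is the carbene carbon. It holds the chlorine and one bond to C5, and nothing else. C5 is a plain methylene carbon with two hydrogens, one of them named H5, and it also carries a furan ring, five atoms with one oxygen among them. The furan ring comes through every drawing unchanged, and the chlorine stays on C7.

The move in question is a shift of H5 from C5 to C7. Written out for the E-alkene it is drawn as `Cl[C:7][CH2:5]c1ccoc1>>Cl/[CH:7]=[CH:5]/c1ccoc1`, and for the Z-alkene as `c1cc([CH2:5][C:7][Cl:2])co1>>c1cc(/[CH:5]=[CH:7]\[Cl:2])co1`. H5-C5 breaks, H5-C7 forms, and C5-C7 rises to a double bond. That list of changes is the same on both paths. Each of the two carbons ends up with one hydrogen, one double bond and one other group: the chlorine on C7, the furan ring on C5.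

The fork therefore lies in the product's name and in nothing drawn among the bonds. The E-alkene path ends at `Cl/C=C/c1ccoc1`, with the chlorine and the furan ring on opposite sides of the new double bond. The Z-alkene path ends at `Cl/C=C\c1ccoc1`, with those two groups on the same side.

Anyone planning a synthesis around this alkene wants three answers. Where does H5 stand at each transition state? What barrier does each path have? And what, if anything, separates the two transition states?

Some bookkeeping comes ahead of the structures: the bond orders are of Wiberg's kind, in the IAO basis, at B3LYP-D3(BJ)/def2-SVP. Start with where H5 stands. Two distances tell that at each saddle point: the one to the carbon it is leaving and the one to the carbon it is reaching. Take the E-alkene path. H5 is caught between its old carbon and its new one, and the saddle point shows 1.35 Å for H5-C7 and 1.28 Å for H5-C5 at the E-alkene transition state. On the Z-alkene path H5 again bridges C5 and C7, and the saddle point shows 1.41 Å for H5-C7 and 1.26 Å for H5-C5 at the Z-alkene transition state.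

Now for the energies. The setting, unless another is named: electronic energy, ωB97M-V/def2-TZVP//B3LYP-D3(BJ)/def2-SVP, the gas phase, with a barrier measured from the reactant at its lowest located minimum. For the two paths in the calculation, the barrier in electronic energy above the reactant at its lowest located minimum at ωB97M-V/def2-TZVP//B3LYP-D3(BJ)/def2-SVP in the gas phase on the E-alkene path, 7.3 kcal/mol, and that on the Z-alkene path, 7.5 kcal/mol, are about the same. Put as a gap, the barrier in electronic energy above the reactant at its lowest located minimum at ωB97M-V/def2-TZVP//B3LYP-D3(BJ)/def2-SVP in the gas phase of the Z-alkene path and that of the E-alkene path lie 0.2 kcal/mol apart, which counts as about the same. Back at the fork, the E-alkene path and the Z-alkene path lie too close to name a winner.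

What about the other end of each path, the finished alkene? The reaction energy in electronic energy between the reactant and the product, each at its lowest located minimum at ωB97M-V/def2-TZVP//B3LYP-D3(BJ)/def2-SVP in the gas phase on the E-alkene path, -61.0 kcal/mol, and that on the Z-alkene path, -61.1 kcal/mol, are about the same.

That leaves the transition states themselves. The bond to compare between the two paths is the new one, from H5 to the carbene carbon. H5-C7 at the E-alkene transition state, 1.35 Å, is shorter than that bond at the Z-alkene transition state, 1.41 Å. For the remaining measures at the saddle point, the two paths are about the same in the H5-C5 distance, the share of its change in bond order that H5-C7 has made and the share of its change in bond order that H5-C5 has made, all at the transition state.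

One comparison remains, from the method behind the optimised structures: the barrier in electronic energy above the reactant at its lowest located minimum at B3LYP-D3(BJ)/def2-SVP in the gas phase on the E-alkene path, 7.6 kcal/mol, and that on the Z-alkene path, 6.6 kcal/mol, are about the same.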